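The bonds to be made and broken can be read from the reaction as drawn, `FC(F)(F)c1cccc([C:2]#[N+:7][O-:3])c1.N#C[C:9]#[C:8]C#N>>N#C[c:9]1[c:2](-c2cccc(C(F)(F)F)c2)[n:7][o:3][c:8]1C#N`. Two bonds form, C2-C9 and O3-C8, and the drawing holds none that breaks. On the left, C2 is joined by a triple bond to N7 and carries a benzene ring with a trifluoromethyl group in the meta position, while N7 bears a formal positive charge and O3 a formal negative charge. In the second molecule, C9 and C8 are joined by a triple bond, and each of them carries a cyano group. On the right, C2, N7, O3, C8 and C9 make up a five-membered ring, with the benzene ring on C2 and the two cyano groups on the neighbouring atoms C9 and C8. C2-N7 and C9-C8, triple on the left, are ring bonds on the right. The step drawn here, read from left to right, is a 1,3-dipolar cycloaddition of a nitrile oxide to an alkyne.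

Between the two sides lies a saddle point, at which the reacting atoms form a ring of five atoms. That saddle point and the minima on both sides were optimised at B3LYP-D3(BJ)/def2-SVP, and every other level named here is a single point on those geometries. How high is the barrier, and by how much does the number differ from level to level on these geometries? The level is B3LYP-D3(BJ)/def2-SVP in the gas phase, the energies are given in electronic energy and a barrier is counted from the separated molecules, unless something else is named. The calculation gives the step a barrier of 8.5 kcal/mol at B3LYP-D3(BJ)/def2-SVP in the gas phase, in electronic energy, above the separated molecules. Its two ends are separated by a reaction energy of -73.9 kcal/mol at B3LYP-D3(BJ)/def2-SVP in the gas phase, in electronic energy, between the separate, relaxed molecules of the two sides.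

Next come two levels that keep the basis set of the geometry's own level. What does B3LYP/def2-SVP assign to this saddle point? The computed value is a barrier of 15.9 kcal/mol at B3LYP/def2-SVP//B3LYP-D3(BJ)/def2-SVP in the gas phase, in electronic energy, above the separated molecules. For the two ends of the step, this level yields a reaction energy of -66.5 kcal/mol at B3LYP/def2-SVP//B3LYP-D3(BJ)/def2-SVP in the gas phase, in electronic energy, between the separate, relaxed molecules of the two sides. Set against B3LYP-D3(BJ)/def2-SVP, B3LYP/def2-SVP//B3LYP-D3(BJ)/def2-SVP raises the barrier, counted from the separated molecules, by 7.4 kcal/mol; both barriers are in electronic energy in the gas phase. And ωB97X-D/def2-SVP? Here the step has a barrier of 11.5 kcal/mol at ωB97X-D/def2-SVP//B3LYP-D3(BJ)/def2-SVP in the gas phase, in electronic energy, above the separated molecules. Its two ends now stand apart by a reaction energy of -82.1 kcal/mol at ωB97X-D/def2-SVP//B3LYP-D3(BJ)/def2-SVP in the gas phase, in electronic energy, between the separate, relaxed molecules of the two sides. Set against B3LYP-D3(BJ)/def2-SVP, ωB97X-D/def2-SVP//B3LYP-D3(BJ)/def2-SVP raises the barrier, counted from the separated molecules, by 3.0 kcal/mol; both barriers are in electronic energy in the gas phase.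

The last two levels share a second basis set. How high is the barrier where the method of the geometry stays and the basis set alone differs? The step then has a barrier of 6.4 kcal/mol at B3LYP-D3(BJ)/6-31G(d)//B3LYP-D3(BJ)/def2-SVP in the gas phase, in electronic energy, above the separated molecules. The two ends are separated by a reaction energy of -77.5 kcal/mol at B3LYP-D3(BJ)/6-31G(d)//B3LYP-D3(BJ)/def2-SVP in the gas phase, in electronic energy, between the separate, relaxed molecules of the two sides. Set against B3LYP-D3(BJ)/def2-SVP, B3LYP-D3(BJ)/6-31G(d)//B3LYP-D3(BJ)/def2-SVP lowers the barrier, counted from the separated molecules, by 2.1 kcal/mol; both barriers are in electronic energy in the gas phase. And where method and basis set both differ from those of the geometry? The saddle point then lies at a barrier of 11.0 kcal/mol at M06-2X/6-31G(d)//B3LYP-D3(BJ)/def2-SVP in the gas phase, in electronic energy, above the separated molecules. Between the two ends stands a reaction energy of -83.3 kcal/mol at M06-2X/6-31G(d)//B3LYP-D3(BJ)/def2-SVP in the gas phase, in electronic energy, between the separate, relaxed molecules of the two sides. Set against B3LYP-D3(BJ)/def2-SVP, M06-2X/6-31G(d)//B3LYP-D3(BJ)/def2-SVP raises the barrier, counted from the separated molecules, by 2.5 kcal/mol; both barriers are in electronic energy in the gas phase.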